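The forecaster saw the structures and the two bonds that change, and it saw no number of the calculation. The step as drawn is `c1(C(=O)NCC[N:8](CCC[CH2:9][Br:5])[C@@H](C)c2ccccc2)cccc(Cl)c1>>c1ccc([C@H](C)[N+:8]2([CH2:9]CCC2)CCNC(=O)c2cccc(c2)Cl)cc1.[Br-:5]`. In kind, the step is a cyclisation in which an amine drives out bromide from its own chain.

In the reactant N8 carries three groups: a phenylethyl group, a four-carbon chain whose terminal carbon C9 bears Br5, and a two-carbon arm bearing the amide nitrogen of a chlorobenzoyl group. The reactant is neutral. N8-C9 forms and C9-Br5 breaks. The product holds a five-membered ring with a positively charged nitrogen, and bromide stands apart as an anion.

The forecaster reasoned that a neutral molecule parting into a cation and an anion in the gas phase would have nothing to stabilise the developing charges. It concluded that the transition state should be late and charge-separated. The forecaster argued that a good leaving group and a strong amine donor would lower the barrier. It judged the closure of a five-membered ring favourable. The forecaster expected the phenylethyl group at N8 to push the barrier up. It thought the hydrogen on the amide nitrogen might reach the departing bromide and help stabilise its growing negative charge. The forecaster concluded that this balance would yield one barrier figure. It expected C9-Br5 to be stretched well beyond its normal length. The forecaster expected N8-C9 to be slightly long for so late a structure because ring closure and the groups at N8 should hinder close approach.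

Behind energies and geometries stands OrbMol v2 (a neural network potential). Energies are gas-phase electronic energy, counted from the starting minimum.

How high is the step? The computation shows a barrier of 25.6 kcal/mol. The blind forecast of 24.0 kcal/mol for the barrier lay 1.6 kcal/mol too low. For the step overall, the computed figure is a 5.2 kcal/mol reaction energy, between the two end minima, the products staying together as an ion pair. The path started from a single starting conformer.

How far have the bonds changed? GFN2-xTB gave the Wiberg bond orders. The two bonds carry a bond order of 0.33 for N8-C9 in the transition structure and a bond order of 0.54 for C9-Br5. By these bond orders, the structure lies earlier than the late one the forecaster expected.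

Now the leaving bromide. The optimised structures place C9-Br5 at 1.96 Å at the path's reactant end and C9-Br5 at 2.51 Å at the saddle point. The guess of 2.60 Å for C9-Br5 lay 0.09 Å too long.

The new ring bond remains. Its computed values are N8-C9 at 1.53 Å at the product end and N8-C9 at 2.05 Å at the saddle. The forecast of 2.08 Å for N8-C9 was 0.03 Å too long. The potential approximates ωB97M-V/def2-TZVPD. The reaction energy is uphill only because nothing solvates the ions in the gas phase: in a polar solvent such a ring closure runs downhill, to the ammonium salt.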